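Before any number is trusted, what do the drawn structures say? In `c1coc([C@H:9]([CH:2]=[CH2:1])[O:3][C:6]#[N:4])n1` the carbon C9 carries three groups: an oxazole ring, a five-membered ring joined through the carbon between its oxygen and its nitrogen; the vinyl group of C2 and C1; and the oxygen O3 of a cyanate group, in which O3 is bound to C6 and C6 is triply bound to N4. In `c1coc(/[CH:9]=[CH:2]\[CH2:1][N:4]=[C:6]=[O:3])n1` the oxazole ring is untouched, and C1 holds the nitrogen of an isocyanate group.

Which bonds have to change for that? N4-C1 forms and O3-C9 breaks. C9-C2 rises to a double bond, and C2-C1 drops to a single bond. Within the cyanate group, C6-O3 rises to a double bond, while N4-C6 is a triple bond on one side and a double bond on the other. At the saddle point the reacting atoms form a ring of six atoms: C1, C2, C9, O3, C6 and N4.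

Where do the structures come from? The saddle point and the minima on both sides of it were optimised at B3LYP-D3(BJ)/def2-SVP in the gas phase; every other level named below is a single point on those structures. What convention do the energies obey? Throughout, energies are given in electronic energy at B3LYP-D3(BJ)/def2-SVP in the gas phase, unless something else is named, and a barrier is counted from the reactant at its lowest located minimum.

How does the height of the barrier depend on the level at which it is evaluated? That must be asked of each level in turn, beginning with the one whose name stands nearest to that of the optimisation. Set against B3LYP-D3(BJ)/def2-SVP, B3LYP/6-31G(d)//B3LYP-D3(BJ)/def2-SVP moves the barrier, counted from the reactant at its lowest located minimum, by 0.4 kcal/mol, which counts as about the same, both in electronic energy in the gas phase. What happens with the other level in the same basis set? Set against B3LYP-D3(BJ)/def2-SVP, PBE0-D3(BJ)/def2-SVP//B3LYP-D3(BJ)/def2-SVP raises the barrier, counted from the reactant at its lowest located minimum, by 3.4 kcal/mol, both in electronic energy in the gas phase.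

The three remaining levels share another basis set. Set against B3LYP-D3(BJ)/def2-SVP, M06-2X/def2-TZVP//B3LYP-D3(BJ)/def2-SVP raises the barrier, counted from the reactant at its lowest located minimum, by 7.7 kcal/mol, both in electronic energy in the gas phase. Next comes the range-separated pair. Set against B3LYP-D3(BJ)/def2-SVP, ωB97X-D/def2-TZVP//B3LYP-D3(BJ)/def2-SVP raises the barrier, counted from the reactant at its lowest located minimum, by 5.1 kcal/mol, both in electronic energy in the gas phase. And for the other member of the pair, set against B3LYP-D3(BJ)/def2-SVP, ωB97M-V/def2-TZVP//B3LYP-D3(BJ)/def2-SVP raises the barrier, counted from the reactant at its lowest located minimum, by 6.1 kcal/mol, both in electronic energy in the gas phase.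

A shift says nothing until the heights themselves are known, so what are they? Here, with the saddle point and the minima on both sides kept as optimised at B3LYP-D3(BJ)/def2-SVP, the barrier in electronic energy above the reactant at its lowest located minimum in the gas phase comes to 8.2 kcal/mol at B3LYP-D3(BJ)/def2-SVP, 8.6 kcal/mol at B3LYP/6-31G(d), 15.9 kcal/mol at M06-2X/def2-TZVP, 11.6 kcal/mol at PBE0-D3(BJ)/def2-SVP, 14.3 kcal/mol at ωB97M-V/def2-TZVP and 13.3 kcal/mol at ωB97X-D/def2-TZVP.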